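In `CC1(Cc2ccccc2)C[C:4](=[O+:7][O-:2])C1>>CC1(Cc2ccccc2)C[C:4]2(C1)[O:7][O:2]2`, C4-O2 is the new bond to be made, and C4-O7 drops to a single bond. As drawn, from left to right, this step is a closure of a carbonyl oxide to a dioxirane. The reactant is a neutral molecule built on a cyclobutane ring, and C4 is one of the four ring carbons. Two ring methylene groups flank C4, and the ring carbon opposite C4 bears a methyl group and a benzyl group. C4 carries no hydrogen; its third neighbour is O7, which stands outside the ring. O7 is double-bonded to C4 and bears the formal positive charge, while the terminal O2 is bonded to O7 alone and bears the formal negative charge. In the product, C4-O2 closes a three-membered ring of C4, O7 and O2, and this ring shares C4 with the cyclobutane ring as a spiro centre. C4 now bears two oxygens and two methylene carbons, and neither oxygen carries a formal charge. Geometries from B3LYP-D3(BJ)/def2-SVP; on them electronic energies in the gas phase, barriers from the reactant at its lowest located minimum. Between M06-2X/def2-TZVP and ωB97M-V/def2-TZVP this step's barrier moves by -2.4 kcal/mol: from 19.0 kcal/mol to 16.6 kcal/mol. Its class, 32 steps computed alike, has a median of -2.5 kcal/mol for that change, with eight of ten from -2.8 kcal/mol to -2.3 kcal/mol: this step lies inside that span. The ωB97M-V/def2-TZVP barrier of a next step computed alike is estimated from its M06-2X/def2-TZVP barrier by adding the class's median, and 0.3 kcal/mol is the allowance: it held in eight of ten or more of these steps. By themselves this step's two barriers differ by 2.4 kcal/mol; the sum with the median is 16.5 kcal/mol, 0.1 kcal/mol the distance left: within the allowance. The 32 steps counted include this step.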